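In the reaction `N#Cc1cccc([C:4]#[N+:7][O-:5])c1.C[C:6]#[C:8]CO>>C[c:6]1[c:4](-c2cccc(C#N)c2)[n:7][o:5][c:8]1CO`, the nitrile oxide `N#Cc1cccc([C:4]#[N+:7][O-:5])c1` adds across the triple bond of the alkyne `C[C:6]#[C:8]CO`. C4 bears an aryl ring with a cyano group in the meta position, and N7 links C4 to O5. On the alkyne, C6 bears a methyl group and C8 bears a hydroxymethyl group. Two bonds form, C4-C6 and O5-C8, and the atoms C4, N7, O5, C8 and C6 close into a ring of five. The second member, with the alkyne `C[C:6]#[C:8]C(F)(F)F`, differs in one group: a trifluoromethyl group replaces the hydroxymethyl group on C8. The varied group thus sits directly on an atom that gains a bond.

From the structures one would expect the trifluoromethyl group to withdraw electrons through the sigma framework and to lower the empty pi orbitals of the alkyne. The forecaster reasoned that a nitrile oxide should gain most from such a depleted pi system, while a hydroxymethyl group should neither activate nor deactivate the triple bond appreciably. It expected two effects to oppose this: the size of the group on C8 and a weak attraction of the hydroxyl hydrogen toward O5 or N7. The forecaster concluded that the trifluoromethyl member would keep the lower barrier by a reduced margin.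

What follows is electronic energy at ωB97M-V/def2-TZVP on geometries from B3LYP-D3(BJ)/def2-SVP in the gas phase, with each barrier counted from the separated molecules, wherever nothing else is named. The blind forecast that the trifluoromethyl member would have the lower barrier does not hold: the barrier in electronic energy above the separated molecules at ωB97M-V/def2-TZVP//B3LYP-D3(BJ)/def2-SVP in the gas phase for the trifluoromethyl member, 15.7 kcal/mol, is higher than that for the hydroxymethyl member, 13.7 kcal/mol. As for the margin, the blind forecast of 2.0 kcal/mol for the gap by which the trifluoromethyl member would lie below the other, both barriers taken in electronic energy above the separated molecules at ωB97M-V/def2-TZVP//B3LYP-D3(BJ)/def2-SVP in the gas phase, came out 4.0 kcal/mol too large. The barrier in electronic energy above the separated molecules at ωB97M-V/def2-TZVP//B3LYP-D3(BJ)/def2-SVP in the gas phase of the hydroxymethyl member lies 2.0 kcal/mol below that of the trifluoromethyl member. The barrier in electronic energy above the separated molecules at B3LYP-D3(BJ)/def2-SVP in the gas phase for the hydroxymethyl member, 9.0 kcal/mol, is lower than that for the trifluoromethyl member, 12.5 kcal/mol.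

Each transition state holds the reacting atoms in a ring of five atoms, and the two forming bonds can be taken one at a time. The varied group stands on C8. The bond to ask about next is O5-C8, which joins that carbon to the oxygen of the dipole. O5-C8 at the transition state of the trifluoromethyl member, 2.23 Å, is shorter than that bond at the transition state of the hydroxymethyl member, 2.39 Å. The other forming bond, C4-C6, joins the carbon that bears the aryl ring to the carbon that bears the methyl group. C4-C6 at the transition state of the hydroxymethyl member, 2.21 Å, is shorter than that bond at the transition state of the trifluoromethyl member, 2.26 Å.

How far have the two bonds come? Bond orders are Wiberg bond orders in the IAO basis, at B3LYP-D3(BJ)/def2-SVP. The mean share of their change in bond order that the two forming bonds have made at the transition state of the trifluoromethyl member, 20%, and that at the transition state of the hydroxymethyl member, 20%, are about the same. How evenly do they change? The synchronicity at the transition state of the trifluoromethyl member, 0.95, is larger than that at the transition state of the hydroxymethyl member, 0.84, and at the transition state of the trifluoromethyl member, C4-C6 and O5-C8 are about equally far along. On the position of the saddle point along the path, the transition state is early in both members. Where the step ends, the reaction energy in electronic energy between the separate, relaxed molecules of the two sides at ωB97M-V/def2-TZVP//B3LYP-D3(BJ)/def2-SVP in the gas phase for the trifluoromethyl member, -82.2 kcal/mol, is higher than that for the hydroxymethyl member, -84.1 kcal/mol.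

Does the O5-C8 distance at the transition state go along with the barrier here?

In this pair the lower barrier in electronic energy above the separated molecules at ωB97M-V/def2-TZVP//B3LYP-D3(BJ)/def2-SVP in the gas phase goes with the longer O5-C8 distance at the transition state.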